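`CC(C)C[C:6](=[CH2:2])[CH-:9][N+:5]#[C:8]C>>CC(C)C[C:6]1=[CH:9][N:5]=[C:8](C)[CH2:2]1`

`C[C:8]#[N+:5][CH-:9][C:6](Oc1ccccc1)=[CH2:2]>>C[C:8]1=[N:5][CH:9]=[C:6](Oc2ccccc2)[CH2:2]1`

The two reactions shown share their class: either one, taken from left to right as drawn, is a 1,5-electrocyclisation of a C-vinyl nitrile ylide.

The single change between the two structures is the group on C6: the isobutyl member carries an isobutyl group there, and the phenoxy member a phenoxy group, attached through its oxygen. On the left-hand side of each reaction stands an open chain with the atom sequence C2, C6, C9, N5, C8, bearing a formal positive charge on N5 and a formal negative charge on C9. C2 is a terminal methylene carbon, double-bonded to C6, and N5 is triply bonded to C8. On the right-hand side stands a neutral molecule with a five-membered ring. The new bond in both members is C8-C2, which closes that ring. No pair of atoms bonded on the left-hand side is unbonded on the right-hand side. C6-C2 drops to a single bond, C8-N5 drops to a double bond, and C9-C6 rises to a double bond. In both members the varied group stands directly on C6, an atom whose bonds change, on either side of the reaction. On the left-hand side C6 is the vinyl carbon bonded to C9 and C2. On the right-hand side it is the ring carbon with its double bond to C9 and its single bond to C2.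

Right-hand side less left-hand side, taken between the reactant and the product, each at its lowest located minimum: that is either member's reaction energy; the four numbers rest on the structures optimised at B3LYP-D3(BJ)/def2-SVP; the four reaction energies are electronic energies, computed for the gas phase; reaction energies are ranked with their signs, the more negative being the lower, and not ranked at 1.0 kcal/mol or less apart.

The isobutyl member's reaction energy at B3LYP/def2-SVP amounts to -41.5 kcal/mol, the phenoxy member's to -38.0 kcal/mol: a difference of 3.5 kcal/mol, and the isobutyl member lies lower.

The isobutyl member has a reaction energy of -41.5 kcal/mol at B3LYP-D3(BJ)/def2-SVP, the phenoxy member one of -38.9 kcal/mol; the difference comes to 2.6 kcal/mol, and the lower value belongs to the isobutyl member.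

The phenoxy member's reaction energy less the isobutyl member's equals the energy of an exchange on paper, in which the phenoxy member's reaction runs forwards and the isobutyl member's backwards.

The step from B3LYP/def2-SVP to B3LYP-D3(BJ)/def2-SVP changes the reaction energy of the isobutyl member by 0.0 kcal/mol and that of the phenoxy member by -0.9 kcal/mol; the difference between the two changes by 0.9 kcal/mol, from +3.5 kcal/mol to +2.6 kcal/mol.

For 121 counted pairs from 108 reactions of the class, this change of level shifts a reaction energy by 0.9 kcal/mol and the difference within a pair by 0.5 kcal/mol, median sizes; in eight pairs out of ten the difference changes by at most 0.9 kcal/mol; 87 pairs can be ranked at B3LYP/def2-SVP, and at B3LYP-D3(BJ)/def2-SVP the ranking is unchanged in 78, reversed in none and lost, as too close, in 9; this pair is one of the pairs counted for the class.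

If a further pair from the class is to be judged, no correction is applied: the difference at B3LYP/def2-SVP is taken over at B3LYP-D3(BJ)/def2-SVP, and eight times out of ten that misses by 0.9 kcal/mol or less; the lower member stays the lower in 78 of 87 pairs that can be ranked; a difference changes by 0.5 kcal/mol in the median, a reaction energy on its own shifts by 0.9 kcal/mol: more, though not twice as much; what is measured is the change of level, not the error of either level.

Held against that rule, this pair's difference changes by 0.9 kcal/mol, within the rule's 0.9 kcal/mol; the isobutyl member stays the lower member, at B3LYP/def2-SVP and at B3LYP-D3(BJ)/def2-SVP.

How often such an estimate holds was counted on some computed cases of the class; for further cases it may hold less often.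

B3LYP-D3(BJ)/def2-SVP puts the reaction energies too high: on the same geometries ωB97M-V/def2-TZVP gives -50.7 kcal/mol for the isobutyl member and -47.1 kcal/mol for the phenoxy member.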